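I begin with what the forecaster could see. It had the two drawn structures, the list of bonds that change, and the method. It had no number from the calculation.

The reactant is `[H]/[N:3]=[CH:2]/CN[CH:5]([OH:9])[CH:7]=C`. The product is `C=[CH:7][CH:2](CN[CH:5]=[O:9])[NH2:3]`. I read the changes off the drawings. C2-C7 forms. N3-H9 forms. C5-C7 breaks. O9-H9 breaks. C5-O9 rises to a double bond. C2-N3 drops to a single bond. I count the reacting atoms: H9, O9, C5, C7, C2, N3. Six atoms, so the transition state holds a six-membered ring. The product side is one molecule.

Now the forecaster's reasoning, kept apart from mine. The forecaster judged the step to be strongly favourable in energy. It reasoned that breaking one carbon-carbon bond and making another should be costly in itself. The forecaster thought the amine nitrogen next to C5 would help the new carbonyl group. It expected a barrier below that of a plain homolysis of a carbon-carbon bond.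

On the hydrogen, the forecaster reasoned that it could not shift much beyond the heavy atoms without building up charge. It expected H9 to sit roughly between O9 and N3, and it expected H9 to be somewhat closer to O9.

On the look of the saddle point, the forecaster thought the favourable energy would pull toward the reactant side. It held that the partly reorganised heavy-atom bonds would pull the other way. It guessed a central transition state.

Now I turn to the calculation, geometry first. The saddle point shows C2-C7 at 2.10 Å and N3-H9 at 1.08 Å and C5-C7 at 1.76 Å and O9-H9 at 1.56 Å at the transition state.

I want bond orders next, and I fix their meaning: the charges are IAO charges and the bond orders are of Wiberg's kind, in the IAO basis, at B3LYP-D3(BJ)/def2-SVP on the data set's geometries. For the hydrogen, the calculation gives N3-H9 with a bond order of 0.71 at the transition state and O9-H9 with a bond order of 0.19. For the carbon skeleton, it gives C2-C7 with a bond order of 0.38 and C5-C7 with a bond order of 0.67. On how far the hydrogen's two bonds have come: N3-H9 stands at 78% of its change in bond order, and O9-H9 stands at 80% of its change in bond order. On the two carbon-carbon bonds: C2-C7 stands at 37% of its change in bond order, and C5-C7 stands at 31% of its change in bond order. I set hydrogen against carbon: N3-H9 is further along than C2-C7 at the transition state, and at the transition state, O9-H9 is further along than C5-C7. As an average, the four forming and breaking bonds have made 57% of their change in bond order on average at the transition state.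

I check where the charge sits in the ring. The calculation puts -0.59 e on O9, 0.29 e on H9 and -0.40 e on N3.

Now the energies. I state the convention once: energies are given in electronic energy at B3LYP-D3/TZVP in the gas phase, unless something else is named, and a barrier is counted from the reactant as the data set optimised it on its own. The energies are the RGD1 data set's own, at B3LYP-D3/TZVP; the set assigned the saddle point to this reaction with a trained classifier and reports no path followed from it at a DFT level; bond orders and charges are ours, at B3LYP-D3(BJ)/def2-SVP on the data set's geometries. The calculation gives a barrier of 49.3 kcal/mol in electronic energy at B3LYP-D3/TZVP in the gas phase (above the reactant as the data set optimised it on its own). Between the two sides it gives a reaction energy of -25.8 kcal/mol in electronic energy at B3LYP-D3/TZVP in the gas phase (between the molecules of the two sides, each as the data set optimised it on its own). For the way back it gives a reverse barrier of 75.2 kcal/mol in electronic energy at B3LYP-D3/TZVP in the gas phase (above the product as the data set optimised it on its own).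

I go through the verdicts one at a time. On the height: the blind forecast of 35.0 kcal/mol for the barrier in electronic energy at B3LYP-D3/TZVP in the gas phase (above the reactant as the data set optimised it on its own) came out 14.3 kcal/mol too low. On the new bond to hydrogen: the blind forecast of 1.30 Å for N3-H9 at the transition state came out 0.22 Å too long. On the old bond to hydrogen: the forecast of 1.15 Å for O9-H9 came out 0.41 Å too short. On the look of the saddle point: the blind forecast that the transition state would be central holds: the transition state is central.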